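A: The forecaster had the drawn structures, the bonds that change, the level, the medium and the question in front of it, and it had no number of the calculation. The step it faced was this: `COC[C@@H]1C[C@H:5]2[CH:6]=[N:4][C@@H:9]1[N:2]=[N:7]2>>COC[C@@H]1C[CH:5]=[CH:6][N:4]=[CH:9]1.[N:7]#[N:2]`.

B: Read it from the left. What is bonded to what?

A: The step drawn here, read from left to right, is a retro-Diels-Alder loss of dinitrogen from the bicyclic adduct of an azine and an alkene. C5 carries N7, C9 carries N2, and N7-N2 is the double bond of the bridge between them. C9 also carries N4, and N4 is joined by a double bond to C6, which is joined to C5. The methoxymethyl group stands on the ring carbon next to C9.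

B: And what must change?

A: C5-N7 and N2-C9 break, so N7 and N2 leave as dinitrogen, and N7-N2 rises to a triple bond. C5-C6 rises to a double bond, C9-N4 rises to a double bond, and N4-C6 drops to a single bond. The ring that stays holds C5, C6, N4 and C9.

B: What would someone with only this drawing make of the height of the barrier?

A: The forecaster reasoned that the stability of the escaping dinitrogen should give a barrier lower than that of an all-carbon analogue. It thought that the bridge would be predisposed to leave.

B: And the two bonds that go?

A: The forecaster argued that they would differ. It reasoned, mistakenly, that the lone pair on N4 would feed the emptying orbital at C9 as N2-C9 stretched, though this lone pair lies in the plane of the imine and is poorly aligned with that orbital. It expected N2-C9 to be clearly the longer bond at the saddle point, and it expected C5-N7 to be stretched only moderately.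

B: What overall shape would that give?

A: The forecaster judged that the stretching of the leading bond would make the transition state central.

B: Where do the lengths land? Start with C5-N7.

A: The calculation has C5-N7 at 1.51 Å at the reactant end of the path, then C5-N7 at 1.86 Å at the transition state. The forecast of 1.85 Å for C5-N7 is 0.01 Å shorter than the calculated value and counts as a hit.

B: And N2-C9?

A: Here the computed structures give N2-C9 at 1.51 Å at the reactant end of the path, then N2-C9 at 1.80 Å at the transition state. The forecast of 2.15 Å for N2-C9 is 0.35 Å longer than the calculated value.

B: Side by side?

A: N2-C9 at the transition state, 1.80 Å, is shorter than C5-N7, 1.86 Å.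

B: Now the height of the climb.

A: Energies need a convention: unless something else is named, an energy here is an electronic energy at ωB97M-V/def2-TZVP on geometries from B3LYP-D3(BJ)/def2-SVP in the gas phase, and a barrier is counted from the reactant at its lowest located minimum. The energy balance of the step is a -33.1 kcal/mol reaction energy in electronic energy between the separate, relaxed molecules of the two sides at ωB97M-V/def2-TZVP//B3LYP-D3(BJ)/def2-SVP in the gas phase. Keeping the structures of the saddle point and of the minima on both sides as B3LYP-D3(BJ)/def2-SVP gave them, the barrier in electronic energy above the reactant at its lowest located minimum in the gas phase is 9.1 kcal/mol at B3LYP-D3(BJ)/def2-SVP, 9.3 kcal/mol at B3LYP/6-31G(d), 11.9 kcal/mol at M06-2X/6-31G(d), 12.8 kcal/mol at PBE0-D3(BJ)/def2-SVP and 12.8 kcal/mol at ωB97M-V/def2-TZVP. The blind forecast of 25.0 kcal/mol for the barrier in electronic energy above the reactant at its lowest located minimum at ωB97M-V/def2-TZVP//B3LYP-D3(BJ)/def2-SVP in the gas phase lies 12.2 kcal/mol over the calculated value.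

B: And once a continuum surrounds the molecule?

A: In one case, going from the gas phase to the SMD (solvation model based on density) continuum model of acetonitrile at B3LYP-D3(BJ)/def2-SVP, in electronic energy, raises the barrier, counted from the reactant at its lowest located minimum, by 2.2 kcal/mol. In the other, going from the gas phase to the SMD (solvation model based on density) continuum model of toluene at B3LYP-D3(BJ)/def2-SVP, in electronic energy, raises the barrier, counted from the reactant at its lowest located minimum, by 1.2 kcal/mol.

B: What remains is the look of the saddle point.

A: By bond order is meant the Wiberg bond order in the IAO basis, by charge the IAO charge, at B3LYP-D3(BJ)/def2-SVP. The bond order of C5-N7 at the transition state, 0.56, and that of N2-C9, 0.59, are about the same. Around the ring the calculation shows a C5-C6 bond order of 1.26 at the transition state, a C9-N4 bond order of 1.28 and an N4-C6 bond order of 1.57. For the departing pair there is an N7-N2 bond order of 2.34.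

B: And as shares of the whole change?

A: C5-N7 stands at 41% of its change in bond order, and N2-C9 stands at 37% of its change in bond order. On average the two breaking bonds stand at 39% of their change in bond order. C5-N7 and N2-C9 are about equally far along at the transition state. The path has a single stage. The blind forecast that the transition state would be central does not hold: the transition state is early.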